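Given `[BH3-:9][NH3+:3].FC(F)(F)c1cccc([N:1]=[CH2:7])c1>>[BH2:9][NH2:3].FC(F)(F)c1cccc([NH:1][CH3:7])c1`, the forecaster thought C7 an open and electrophilic acceptor, with no alkyl group on that carbon. The step drawn here, read from left to right, is a transfer of two hydrogens from an amine borane to an imine. Partner A is `[BH3-:9][NH3+:3]`, which bears N3, H3, H9 and B9, and partner B is `[CH2:7]=[N:1]c1cccc(C(F)(F)F)c1`, which bears N1 and C7.

The drawing can be read atom by atom. H3 leaves N3 for N1, and H9 leaves B9 for C7. H3-N1 and H9-C7 form; H3-N3 and B9-H9 break. C7-N1 drops to a single bond. The aryl ring on N1 carries a trifluoromethyl group in the meta position.

The forecaster reasoned that this group would favour delivery of the hydride to C7 and would reduce the basicity of N1 toward the incoming proton. It reasoned that the two effects would partly cancel, and it judged the barrier from that balance. The hydride transfer was expected to run a little ahead of the proton transfer, since the forecaster thought the boron hydride the more easily released hydrogen. The forming H9-C7 bond should then be fairly long at the transition state, and the forming H3-N1 bond should be somewhat shorter. The forecaster expected a clearly exothermic step. It concluded that the transition state should sit central between reactant and product.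

The calculation comes next. The level is PBE0-D3(BJ)/def2-TZVP//B3LYP-D3(BJ)/def2-SVP in the gas phase and the energies are given in enthalpy, unless something else is named; a barrier is counted from the separated molecules. Its saddle point carries a single imaginary frequency of 764i cm-1, and the path runs in one stage. Counted from the complex, the calculation gives an 8.3 kcal/mol barrier in enthalpy above the complex of the two partners at PBE0-D3(BJ)/def2-TZVP//B3LYP-D3(BJ)/def2-SVP in the gas phase. Counted from the separated molecules, the saddle point gives a -0.7 kcal/mol barrier in enthalpy above the separated molecules at PBE0-D3(BJ)/def2-TZVP//B3LYP-D3(BJ)/def2-SVP in the gas phase. The blind forecast of 18.0 kcal/mol for the barrier in enthalpy above the separated molecules at PBE0-D3(BJ)/def2-TZVP//B3LYP-D3(BJ)/def2-SVP in the gas phase came out 18.7 kcal/mol too high. The minus sign means that the saddle point lies below the separated molecules, which first bind to a complex 9.0 kcal/mol below them.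

Across the step as a whole, the energy balance is a reaction energy in enthalpy between the separate, relaxed molecules of the two sides at PBE0-D3(BJ)/def2-TZVP//B3LYP-D3(BJ)/def2-SVP in the gas phase that comes to -34.8 kcal/mol. Between the frontier orbitals of the partners, the gap from the HOMO of partner B to the LUMO of partner A at B3LYP-D3(BJ)/def2-SVP, 6.9 eV, is larger than the gap from the HOMO of partner A to the LUMO of partner B at B3LYP-D3(BJ)/def2-SVP, 5.7 eV.

The geometry of the saddle point is the next question, beginning at the carbon. The optimised structure has H9-C7 measuring 1.45 Å at the transition state. The forecast of 1.55 Å for H9-C7 came out 0.10 Å too long, which counts as a hit. At the nitrogen of the imine, the same structure shows H3-N1 measuring 1.47 Å. The forecast of 1.35 Å for H3-N1 came out 0.12 Å too short.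

Partner A supplies the two bonds that break. The path opens with H3-N3 measuring 1.04 Å at the reactant end of the path and B9-H9 measuring 1.23 Å. The saddle point then shows H3-N3 measuring 1.15 Å at the transition state and B9-H9 measuring 1.37 Å.

Lengths give one view of the saddle point, and electron counts give another. Bond orders are Wiberg bond orders in the IAO basis and charges are IAO charges, at B3LYP-D3(BJ)/def2-SVP. For the forming bonds, the bond order of H9-C7 at the transition state, 0.39, is larger than that of H3-N1, 0.29. For the breaking bonds, the bond order of B9-H9 at the transition state, 0.55, is smaller than that of H3-N3, 0.61. The two bonds between heavy atoms appear with a bond order of 1.41 for C7-N1 at the transition state and a bond order of 0.90 for B9-N3.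

Two atoms can be compared along the path. The imine nitrogen has -0.24 e on N1 at the reactant end of the path, and then -0.37 e on N1 at the transition state. Boron has -0.35 e on B9 at the reactant end of the path, and then -0.19 e on B9 at the transition state.

How far has each bond come? H3-N1 has covered 25% of the way to its product bond order, and H9-C7 has covered 42% of the way to its product bond order. On the side of partner A, H3-N3 has covered 25% of the way to its product bond order, and B9-H9 has covered 44% of the way to its product bond order. The four forming and breaking bonds have made 34% of their change in bond order on average. The blind forecast that the transition state would be central does not hold: this is an early transition state. For steps of this kind the more reliable ωB97M-V/def2-TZVP puts the barrier above the complex of the two partners about 6 kcal/mol higher than PBE0-D3(BJ)/def2-TZVP does.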